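A: Take `N#C[C@H]1C[C@H:8]2C[N:1]12`. N1 and C8 are the two bridgehead atoms, bonded to each other and shared by a three-membered and a four-membered ring. C8 carries H8. The cyano group sits on the ring carbon next to N1, on the other side from C8.

B: And the product?

A: It is `N#C[C@H]1C[C-:8]2C[NH+:1]12`. The skeleton is drawn unchanged. C8-H8 breaks and N1-H8 forms, so the drawn product has a positive formal charge on N1 and a negative one on C8. H8 moves between two atoms that are themselves bonded, so the reacting atoms make a ring of three.

B: What would one expect from the structures alone?

A: The forecaster reasoned that a hydrogen passing between directly bonded atoms would have to bridge them in a costly three-center arrangement. It thought that the fused small rings would make this geometry harder to reach. The forecaster argued that separating charge in a neutral molecule without solvent should place the product high in energy. It reasoned that the cyano group would not help the carbanion, since it is not attached to C8. The forecaster concluded that the barrier should be very high.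

B: And the position of the saddle point?

A: The forecaster inferred that so costly a step should have a late transition state, close to the ylide. It pictured H8 as largely detached from C8 before its bond to N1 would count for much, so it expected C8-H8 to change before N1-H8. The forecaster held that a single saddle without an intermediate would mean one stage.

B: Conventions before numbers, please.

A: Throughout, energies are given in electronic energy at B3LYP-D3(BJ)/def2-SVP in the gas phase, unless something else is named, and a barrier is counted from the minimum at the reactant end of the path. Also, by bond order is meant the Wiberg bond order in the IAO basis, by charge the IAO charge.

B: Where does H8 stand at the top of the path, relative to its two partners?

A: There, 48% into the stretch of the path in which the bonds change, the electronic energy at B3LYP-D3(BJ)/def2-SVP in the gas phase stands at 62.5 kcal/mol above the minimum at the reactant end of the path; N1-H8 is 1.23 Å long (bond order 0.47), C8-H8 is 1.37 Å long (0.42).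

B: So what does the climb come to?

A: The calculation gives a barrier of 62.5 kcal/mol in electronic energy above the minimum at the reactant end of the path at B3LYP-D3(BJ)/def2-SVP in the gas phase. Single-point energies on the same geometries give a barrier of 62.0 kcal/mol in electronic energy above the minimum at the reactant end of the path at ωB97M-V/def2-TZVP//B3LYP-D3(BJ)/def2-SVP in the gas phase.

B: How does the guessed height compare?

A: On the height, the blind forecast of 68.0 kcal/mol for the barrier in electronic energy above the minimum at the reactant end of the path at B3LYP-D3(BJ)/def2-SVP in the gas phase came out 5.5 kcal/mol too high.

B: And the location of the saddle?

A: The calculation finds that the transition state lies at 48% of the stretch of the path in which the bonds change. On its character, the blind forecast that the transition state would be late does not hold: judged by how far the bond changes have come, the transition state is central.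

B: Which of the two bonds to H8 moves when?

A: Two markers exist. In the calculation C8-H8 is half changed at 44% of the stretch of the path in which the bonds change, and N1-H8 is half changed at 46% of that stretch. On the sequence, the blind forecast that C8-H8 would change before N1-H8 along the path stays open: the calculation does not settle it.

B: Now look at the far end. What is left of the old bond to carbon, and where is the energy?

A: At the product end, 99% into the stretch of the path in which the bonds change, the electronic energy at B3LYP-D3(BJ)/def2-SVP in the gas phase stands at 53.3 kcal/mol above the minimum at the reactant end of the path; N1-H8 is 1.04 Å long (bond order 0.84), C8-H8 is 1.91 Å long (0.05).

B: Is there any pause in the bond changes on the way there?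

A: On the shape of the path, the blind forecast that the path would run in one stage holds: along the path the bonds change in one stage.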